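The reactant `CO[C:9]1=[CH:1][C:4](=O)[C@H:8]1c1ccco1` is a cyclobutenone, and its substituents can be read straight from the drawing. The four-membered ring holds C1, C4, C8 and C9 and no other atom. C4 is the carbonyl carbon, with its oxygen outside the ring. C9 bears a methoxy group through oxygen and is joined by the ring double bond to C1, which carries one hydrogen. C8 is the one tetrahedral carbon of the ring, and it is a stereocentre as drawn. It bears a hydrogen and a furan ring, attached through the furan carbon next to the furan oxygen. The carbonyl carbon C4 has C1 and C8 as its two ring neighbours, and C8 has C4 and C9.

The product `CO/[C:9]([CH:1]=[C:4]=O)=[CH:8]\c1ccco1` is an open chain, a vinylketene. Reading along it, the oxygen stays on C4, which is now the central carbon of the ketene unit, and C1 links that unit to C9. C9 keeps its methoxy group, and C8 keeps its hydrogen and its furan ring. As drawn, the methoxy group and the furan ring stand on the same side of the double bond between C9 and C8.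

Setting the two drawings side by side, atom by atom, gives the bond changes. C4-C8 breaks, and no bond forms between atoms that were unbonded. C4-C1 rises to a double bond, C9-C8 rises to a double bond, and C1-C9 drops to a single bond. No bond inside the furan ring or the methoxy group changes as drawn. The bond that breaks joins the carbonyl carbon to the carbon bearing the furan ring, and the new double bond at C8 joins that same carbon to the carbon bearing the methoxy group.

Each number in a solvent rests on single points at the gas-phase geometries, in electronic energy at B3LYP-D3(BJ)/def2-SVP, and is set against the gas phase; the barrier is counted from the minimum at the reactant end of the path; up to 0.5 kcal/mol counts as about the same. For this ring opening the calculation finds a barrier of 17.5 kcal/mol in the gas phase. Acetonitrile raises the barrier by 1.7 kcal/mol in the conductor-like model and raises it by 2.0 kcal/mol in SMD. Toluene raises the barrier by 0.9 kcal/mol in the conductor-like model and raises it by 1.4 kcal/mol in SMD. In the conductor-like model the barrier comes out 0.8 kcal/mol higher in acetonitrile than in toluene. The charges are IAO charges. The labelled atoms are C1, C4, C8 and C9, the carbons of the ring as drawn in the reactant, and at them C4-C8 breaks, C4-C1 rises to a double bond, C9-C8 rises to a double bond and C1-C9 drops to a single bond. The labelled atoms bear 0.16 e more charge, whatever its sign, at the transition state than at the reactant end of the path. Of every 100 steps computed alike whose labelled atoms bear over 0.10 e more charge, signs aside, at the transition state, acetonitrile in the conductor-like model lowers the barrier in 64, leaves it about the same in 20 and raises it in 16: this step is one of the 16 with the higher barrier; in SMD acetonitrile raises this step's barrier.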